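We have two new bonds to make in `[CH:9]#[N+:3][NH-:4].C[N:5]=[CH2:1]>>C[N:5]1[CH:9]=[N:3][NH:4][CH2:1]1`: C9-N5 and N4-C1. Nothing has to break outright. N5-C1 drops to a single bond, and C9-N3, a triple bond as drawn, stands as a double bond in the ring.

Let us go round the nitrile imine `[CH:9]#[N+:3][NH-:4]` atom by atom. C9 carries one hydrogen and is joined to N3 by that triple bond. N3 bears the formal positive charge. N4 is bonded to N3, carries one hydrogen and bears the formal negative charge. C9 and N4 are the two ends of the three-atom chain C9, N3, N4. The imine `C[N:5]=[CH2:1]` has a methyl group on N5, and N5 is double-bonded to the methylene carbon C1, which carries two hydrogens. Each new bond joins one end of the chain to one end of that double bond. The ring in `C[N:5]1[CH:9]=[N:3][NH:4][CH2:1]1` runs N5, C9, N3, N4, C1 and back to N5, so it has five members, and the formal charges are gone.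

As drawn, from left to right, this step is a 1,3-dipolar cycloaddition of a nitrile imine to an imine.

Two conventions go on the board. By bond order is meant the Wiberg bond order in the IAO basis, by charge the IAO charge. The level is B3LYP-D3(BJ)/def2-SVP in the gas phase and the energies are given in electronic energy, unless something else is named; a barrier is counted from the complex of the two partners.

We begin with the two pairs of atoms, C9 with N5 and N4 with C1. In the calculation, at 2% of the stretch of the path in which the bonds change the electronic energy at B3LYP-D3(BJ)/def2-SVP in the gas phase is 7.3 kcal/mol above the complex of the two partners, with C9-N5 at 2.37 Å (bond order 0.11), N4-C1 at 2.79 Å (0.05).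

How high is the barrier on this path? This step has a barrier in electronic energy above the complex of the two partners at B3LYP-D3(BJ)/def2-SVP in the gas phase that comes to 10.0 kcal/mol. Beside it we write a barrier in electronic energy above the complex of the two partners at ωB97M-V/def2-TZVP//B3LYP-D3(BJ)/def2-SVP in the gas phase that comes to 10.8 kcal/mol.

Where on the path does the transition state lie? The transition state comes at 19% of the stretch of the path in which the bonds change. How far have the two forming bonds got there? The two forming bonds have made 20% of their change in bond order at the transition state, on average: by that measure (under 40% early, over 60% late) it is early; where it lies on the way, in per cent of the stretch, is another measure. Which of the two has come further? At the transition state, N4-C1 is less advanced than C9-N5.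

Now the sequence. Do C9-N5 and N4-C1 change together or one after the other? Along the path C9-N5 changes before N4-C1. C9-N5 reaches half of its change at 29% of the stretch of the path in which the bonds change, and N4-C1 reaches half of its change at 69% of that stretch. The path runs in two stages through a single transition state, with no minimum between them.

We return to C1 and N4, and to C9 and N5: at 74% of the stretch of the path in which the bonds change the electronic energy at B3LYP-D3(BJ)/def2-SVP in the gas phase is 18.4 kcal/mol below the complex of the two partners, with C9-N5 at 1.42 Å (bond order 1.05), N4-C1 at 2.09 Å (0.57). At 74% of that stretch the path is not yet at its end: the energy there lies 34.0 kcal/mol above the minimum at the product end of the path. The step has a reaction energy in electronic energy between the minima at the two ends of the path at B3LYP-D3(BJ)/def2-SVP in the gas phase that comes to -52.4 kcal/mol.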